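In `Br[C:9]([CH:6]=[CH2:2])=[CH2:4].CC(C)(C)OC[CH:7]=[O:3]>>CC(C)(C)OC[C@@H:7]1[CH2:4][C:9](Br)=[CH:6][CH2:2][O:3]1`, bromine stands on C9, an inner carbon of the chain C4, C9, C6, C2, and C4 and C2 are methylene ends. The aldehyde carbon C7 bears a tert-butoxymethyl group, and O3 is its carbonyl oxygen. C4-C7 and C2-O3 form, so the product holds a six-membered ring. C9-C6 rises to a double bond, while C4-C9, C6-C2 and C7-O3 each drop to a single bond. The bromine stays on C9.

The step drawn here, read from left to right, is a hetero-Diels-Alder reaction of a diene with a heterodienophile.

At the transition state the reacting atoms form a ring of six atoms, in an endo arrangement. The forecaster judged the aldehyde a poor dienophile because its carbon-oxygen pi bond was strong and polar. It reasoned that neither partner was strongly activated. It expected a barrier above that of a simple hydrocarbon cycloaddition. The forecaster reasoned that giving up the strong carbonyl pi bond would leave a net gain smaller than in an all-carbon cycloaddition. It expected a moderately exothermic reaction.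

The setting, unless another is named: electronic energy, ωB97M-V/def2-TZVP//B3LYP-D3(BJ)/def2-SVP, the gas phase, with a barrier measured from the separated molecules. The calculation arrives at a 20.9 kcal/mol barrier in electronic energy above the separated molecules at ωB97M-V/def2-TZVP//B3LYP-D3(BJ)/def2-SVP in the gas phase. On the height of that climb, the blind forecast of 29.0 kcal/mol for the barrier in electronic energy above the separated molecules at ωB97M-V/def2-TZVP//B3LYP-D3(BJ)/def2-SVP in the gas phase turned out 8.1 kcal/mol too high.

The same structures can be passed through other levels. Side by side, keeping the structures of the saddle point and of the minima on both sides as B3LYP-D3(BJ)/def2-SVP gave them, the barrier in electronic energy above the separated molecules in the gas phase is 14.8 kcal/mol at B3LYP-D3(BJ)/def2-SVP, 17.4 kcal/mol at M06-2X/6-31G(d), 12.8 kcal/mol at PBE0-D3(BJ)/def2-SVP, 22.2 kcal/mol at ωB97X-D/def2-TZVP and 20.9 kcal/mol at ωB97M-V/def2-TZVP. Each level can also be held against the one that supplied the geometries. The first comparison is this: with B3LYP-D3(BJ)/def2-SVP as the reference, M06-2X/6-31G(d)//B3LYP-D3(BJ)/def2-SVP gives a barrier, counted from the separated molecules, that is 2.6 kcal/mol higher, in electronic energy in the gas phase. Next in the series, with B3LYP-D3(BJ)/def2-SVP as the reference, PBE0-D3(BJ)/def2-SVP//B3LYP-D3(BJ)/def2-SVP gives a barrier, counted from the separated molecules, that is 2.0 kcal/mol lower, in electronic energy in the gas phase. Last among these comparisons, with B3LYP-D3(BJ)/def2-SVP as the reference, ωB97X-D/def2-TZVP//B3LYP-D3(BJ)/def2-SVP gives a barrier, counted from the separated molecules, that is 7.4 kcal/mol higher, in electronic energy in the gas phase.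

The medium comes at the end of the variations. For the first solvent, going from the gas phase to a conductor-like polarizable continuum model of toluene at B3LYP-D3(BJ)/def2-SVP, in electronic energy, raises the barrier, counted from the separated molecules, by 1.1 kcal/mol, and going from the gas phase to the SMD (solvation model based on density) continuum model of toluene at B3LYP-D3(BJ)/def2-SVP, in electronic energy, raises the barrier, counted from the separated molecules, by 1.4 kcal/mol. For the second, going from the gas phase to a conductor-like polarizable continuum model of acetonitrile at B3LYP-D3(BJ)/def2-SVP, in electronic energy, raises the barrier, counted from the separated molecules, by 2.0 kcal/mol, and going from the gas phase to the SMD (solvation model based on density) continuum model of acetonitrile at B3LYP-D3(BJ)/def2-SVP, in electronic energy, raises the barrier, counted from the separated molecules, by 2.0 kcal/mol.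

What remains is where the step leads. The path closes with a reaction energy that comes to -25.7 kcal/mol in electronic energy between the minima at the two ends of the path at ωB97M-V/def2-TZVP//B3LYP-D3(BJ)/def2-SVP in the gas phase. The geometry's own level yields a reaction energy that comes to -24.0 kcal/mol in electronic energy between the minima at the two ends of the path at B3LYP-D3(BJ)/def2-SVP in the gas phase. The step delivers a reaction energy that comes to -30.8 kcal/mol in electronic energy between the separate, relaxed molecules of the two sides at ωB97M-V/def2-TZVP//B3LYP-D3(BJ)/def2-SVP in the gas phase. The blind forecast of -18.0 kcal/mol for the reaction energy in electronic energy between the separate, relaxed molecules of the two sides at ωB97M-V/def2-TZVP//B3LYP-D3(BJ)/def2-SVP in the gas phase turned out 12.8 kcal/mol too high.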